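In the alcohol `[OH:8][CH2:5]C1CC1`, the reacting carbon C5 carries a cyclopropyl ring, the hydrogen H5 and the oxygen O8, and O8 bears the hydrogen H8. The ketone `C[C:2](=[O:1])C(F)(F)F` has C2 doubly bonded to O1, with a methyl group and a trifluoromethyl group on C2. Written with its labels, the step is `C1CC1[CH2:5][OH:8].C[C:2](C(F)(F)F)=[O:1]>>C1CC1[CH:5]=[O:8].C[C@H:2](C(F)(F)F)[OH:1]`. As drawn, from left to right, this step is an uncatalysed transfer of two hydrogens from an alcohol to a carbonyl group. On the drawing, H5 passes from C5 to C2 and H8 passes from O8 to O1. Two bonds form, H5-C2 and H8-O1, and two break, H5-C5 and O8-H8. C5-O8 rises to a double bond, and C2-O1 drops to a single bond.

The forecaster reasoned that the trifluoromethyl group would make C2 eager to accept H5 as a hydride. It thought that the cyclopropyl group would stabilise the carbonyl developing on C5. The forecaster argued that two strong bonds to hydrogen must weaken at once, and that this would be costly in a step without a catalyst. The forecaster judged that H8-O1 would be cheap to change and would change before H5-C5. The forecaster concluded that the activated ketone and the stabilised donor side would place the transition state roughly midway. It pictured the two motions overlapping in one continuous descent, so the path should have one stage.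

The path can now be followed. The level is B3LYP-D3(BJ)/def2-SVP in the gas phase and the energies are given in electronic energy, unless something else is named; a barrier is counted from the complex of the two partners. By bond order is meant the Wiberg bond order in the IAO basis, by charge the IAO charge.

Where does the transition state lie? The transition state comes at 56% of the stretch of the path in which the bonds change. Look at H5 between C5 and C2 and at H8 between O8 and O1: at 56% of the stretch of the path in which the bonds change the electronic energy at B3LYP-D3(BJ)/def2-SVP in the gas phase is 24.2 kcal/mol above the complex of the two partners, with H5-C2 at 1.34 Å (bond order 0.46), H8-O1 at 1.28 Å (0.36), H5-C5 at 1.35 Å (0.45), O8-H8 at 1.12 Å (0.51). On the place of this saddle point, the blind forecast that the transition state would be central holds: the four forming and breaking bonds have made 47% of their change in bond order at the transition state, on average: by that measure (under 40% early, over 60% late) it is central; where it lies on the way, in per cent of the stretch, is another measure.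

A second treatment of the energy gives a barrier in electronic energy above the complex of the two partners at ωB97M-V/def2-TZVP//B3LYP-D3(BJ)/def2-SVP in the gas phase that comes to 30.2 kcal/mol. The path's own profile has a barrier in electronic energy above the complex of the two partners at B3LYP-D3(BJ)/def2-SVP in the gas phase that comes to 24.2 kcal/mol. The blind forecast of 33.0 kcal/mol for the barrier in electronic energy above the complex of the two partners at B3LYP-D3(BJ)/def2-SVP in the gas phase came out 8.8 kcal/mol too high.

Do the bonds change together or one after the other? Along the path H5-C5 and O8-H8 change together. Turning to O1 and C5, H8-O1 reaches half of its change at 58% of the stretch of the path in which the bonds change, and H5-C5 reaches half of its change at 55% of that stretch. As to the sequence, the blind forecast that H8-O1 would change before H5-C5 along the path stays open: the calculation does not settle it. For the profile as a whole, the forecast that the path would run in one stage holds: the path has a single stage.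

H5 and H8 are the atoms to follow onward: at 99% of the stretch of the path in which the bonds change the electronic energy at B3LYP-D3(BJ)/def2-SVP in the gas phase is 4.0 kcal/mol above the complex of the two partners, with H5-C2 at 1.10 Å (bond order 0.85), H8-O1 at 0.98 Å (0.75), H5-C5 at 1.77 Å (0.07), O8-H8 at 1.61 Å (0.12). At 99% of that stretch the path is not yet at its end: the energy there lies 17.9 kcal/mol above the minimum at the product end of the path. The calculation gives a -13.9 kcal/mol reaction energy in electronic energy between the minima at the two ends of the path at B3LYP-D3(BJ)/def2-SVP in the gas phase.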